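Take the structures as drawn: `O=[C:8]=[C:2](Cl)Cl.COC[C:1]#[CH:7]>>COC[C:1]1=[CH:7][C:2](Cl)(Cl)[C:8]1=O`. In the ketene, C2 carries two chlorine atoms and is doubly bonded to C8, which carries the oxygen. In the alkyne, C1 carries the methoxymethyl group and C7 carries a single hydrogen. As drawn, from left to right, this step is a [2+2] cycloaddition of a ketene with an alkyne to a cyclobutenone. C2-C7 and C8-C1 are the new bonds. C2-C8 drops to a single bond, and C1-C7 is drawn triple on one side and double on the other. The ring of the product as drawn has four atoms.

What has to be known before anyone quotes a barrier for this step? How high does the saddle point stand, which kind of energy is being counted, and from which zero? Does the number stay where it is when the kind of energy changes?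

Here the level is ωB97M-V/def2-TZVP//B3LYP-D3(BJ)/def2-SVP in the gas phase, energies are told in electronic energy and a barrier is measured from the separated molecules, save where something else is named. With that settled, the calculation assigns the step a barrier that comes to 18.7 kcal/mol in electronic energy above the separated molecules at ωB97M-V/def2-TZVP//B3LYP-D3(BJ)/def2-SVP in the gas phase. A sceptic asks at once whether this is all that a barrier can mean. Zero-point energy is the energy of vibration that a molecule keeps even in its lowest vibrational state. With that term in place, the step shows a barrier that comes to 18.8 kcal/mol in electronic energy with zero-point energy above the separated molecules at ωB97M-V/def2-TZVP//B3LYP-D3(BJ)/def2-SVP in the gas phase. As a second check, at B3LYP-D3(BJ)/def2-SVP in the gas phase, electronic energy with zero-point energy in place of electronic energy moves the barrier, counted from the separated molecules, by 0.1 kcal/mol: the two values count as about the same.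

What does enthalpy do to the figure? The saddle point now stands at a barrier that comes to 18.5 kcal/mol in enthalpy above the separated molecules at ωB97M-V/def2-TZVP//B3LYP-D3(BJ)/def2-SVP in the gas phase.

And the next term? The saddle point then carries a barrier that comes to 30.6 kcal/mol in free energy (harmonic, 1 atm) above the separated molecules at ωB97M-V/def2-TZVP//B3LYP-D3(BJ)/def2-SVP in the gas phase. Counted as a shift, at B3LYP-D3(BJ)/def2-SVP in the gas phase, free energy (harmonic, 1 atm) in place of electronic energy raises the barrier, counted from the separated molecules, by 11.9 kcal/mol.

Does the treatment of the low modes matter? The computed step then carries a barrier that comes to 31.7 kcal/mol in free energy (low modes after Grimme, 1 atm) above the separated molecules at ωB97M-V/def2-TZVP//B3LYP-D3(BJ)/def2-SVP in the gas phase.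

And the standard state? With the reference concentration changed, the harmonic treatment brings a barrier that comes to 28.7 kcal/mol in free energy (harmonic, 1 M) above the separated molecules at ωB97M-V/def2-TZVP//B3LYP-D3(BJ)/def2-SVP in the gas phase. The low-mode treatment brings a barrier that comes to 29.8 kcal/mol in free energy (low modes after Grimme, 1 M) above the separated molecules at ωB97M-V/def2-TZVP//B3LYP-D3(BJ)/def2-SVP in the gas phase.

Where does the step lead? The path ends with a reaction energy of -52.0 kcal/mol in electronic energy between the minima at the two ends of the path at B3LYP-D3(BJ)/def2-SVP in the gas phase. The step closes on a reaction energy of -52.0 kcal/mol in electronic energy between the minima at the two ends of the path at ωB97M-V/def2-TZVP//B3LYP-D3(BJ)/def2-SVP in the gas phase.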